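Which bonds have to be made and broken, label by label, in `COC(=O)[N-:6][N+:7](C)=[CH2:8].CC(=O)[C:5]#[CH:1]>>COC(=O)[N:6]1[N:7](C)[CH2:8][CH:1]=[C:5]1C(C)=O`?

As drawn, from left to right, this step is a 1,3-dipolar cycloaddition of an azomethine imine to an alkyne.

Two new single bonds stand on the product side: C8-C1 and N6-C5. Nothing on the left is severed outright. C8-N7, double in the azomethine imine, drops to a single bond. C1-C5, triple in the alkyne, stands double in the product.

What are the two molecules on the left? The azomethine imine carries its formal charges on neighbouring nitrogens, negative on N6 and positive on N7. The alkyne is terminal, with its triple bond at the end of the chain.

What sits at the reacting atoms? N6 bears a methoxycarbonyl group, and N7 a methyl group. C8 is a methylene end. On the alkyne, C1 bears one hydrogen and C5 an acetyl group.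

Which end of the alkyne meets which end of the azomethine imine? The acetyl-bearing carbon C5 meets the negatively charged nitrogen N6, and the hydrogen-bearing carbon C1 meets the methylene end C8.

What stands on the right? A single neutral molecule with a five-membered ring that holds both nitrogens. The two formal charges of the left side are gone. The acetyl group and the methoxycarbonyl group end on neighbouring ring atoms, C5 and N6.

The two reaction energies told here are taken between the separate, relaxed molecules of the two sides, as the product side's energy less the reactant side's; energies, geometries and harmonic frequencies alike come from B3LYP-D3(BJ)/def2-SVP, gas phase; the class is one in which two molecules become one; each species counts as an ideal gas at 1 atm, 298.15 K. In electronic energy the reaction energy is -70.7 kcal/mol, in free energy -52.2 kcal/mol: this step's correction comes to +18.5 kcal/mol. Two molecules end as one, so free motion has turned into vibration: the entropy term alone comes to +15.1 kcal/mol; the rest of the correction, +3.4 kcal/mol, is zero-point energy and thermal enthalpy. Across all classes, over 22,021 computed steps in which two molecules become one (none larger than 28 non-hydrogen atoms), +18.1 kcal/mol is the median correction, and from +16.1 kcal/mol to +19.7 kcal/mol lie four in five; a step of an unknown class can go by this: add 18.1 kcal/mol to its electronic reaction energy, give or take 2.0 kcal/mol. That margin comes from the classes counted, most of them cycloadditions, and does not hold for every class: many steps that join two molecules add only about 15 kcal/mol. The 137 steps counted for this class have their median correction at +18.1 kcal/mol, and four in five of the corrections lie between +16.6 kcal/mol and +19.4 kcal/mol; this step's own correction lies inside that range. The finer rule puts the reaction energy in free energy of a further step of the class at its electronic reaction energy plus 18.1 kcal/mol, margin 1.5 kcal/mol (how far that range reaches from its median); neither margin says how accurate a reaction energy is at this level: each measures the spread of the correction. On this step, by the count of molecules alone, -70.7 kcal/mol plus 18.1 kcal/mol gives -52.6 kcal/mol, 0.4 kcal/mol from the computed -52.2 kcal/mol: inside the count's margin of 2.0 kcal/mol. The class's rule yields -70.7 kcal/mol plus 18.1 kcal/mol, that is -52.6 kcal/mol, and leaves 0.4 kcal/mol to the computed -52.2 kcal/mol: inside the class's margin of 1.5 kcal/mol; on this step neither rule is the closer.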